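`c1ccc([CH:8]=[N+:7]=[N-:9])cc1.CN(C)[C:5]#[N:2]`

Start with the ring: at the saddle point the reacting atoms C8, N7, N9, N2 and C5 make a ring of five atoms, and every bond that changes in this reaction lies inside it: `c1ccc([CH:8]=[N+:7]=[N-:9])cc1.CN(C)[C:5]#[N:2]>>CN(C)[C:5]1=[N:2][N:9]=[N:7][C@H:8]1c1ccccc1`. The step drawn here, read from left to right, is a 1,3-dipolar cycloaddition of a diazo compound to a nitrile.

Partners, for my own later use. The diazo compound is `c1ccc([CH:8]=[N+:7]=[N-:9])cc1`, phenyldiazomethane. Its chain of three atoms runs C8, N7, N9: C8 is the carbon end, N7 is the middle nitrogen with the formal plus charge, and N9 is the terminal nitrogen with the formal minus charge. The nitrile is `CN(C)[C:5]#[N:2]`, dimethylcyanamide, with C5 triply bonded to N2, and N2 has no other neighbour.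

Now what sits on the reacting atoms. C8 carries one hydrogen and a phenyl group, the phenyl ring being attached directly at C8. C5 carries a dimethylamino group: the amine nitrogen, with its two methyl groups, stands directly on the nitrile carbon. N7, N9 and N2 carry no substituent at all.

Bonds, read off the drawing. Two bonds form: C8-C5 joins the carbon end of the diazo chain to the nitrile carbon, and N9-N2 joins its terminal nitrogen to the nitrile nitrogen. Nothing is marked as breaking. C8-N7 drops to a single bond. C5-N2 drops to a double bond. N9-N7 is drawn as a double bond on both sides of the arrow.

The product is `CN(C)[C:5]1=[N:2][N:9]=[N:7][C@H:8]1c1ccccc1`. Going round its five-membered ring: C5, N2, N9, N7, C8, and back to C5, which makes three nitrogens in a row and two carbons side by side. The formal charges of the diazo chain are gone from the drawing. C5 keeps the dimethylamino group and now has C8 as a neighbour. C8 keeps its hydrogen and its phenyl group, has four single bonds, and is drawn with a defined configuration.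

Next question for these notes: how far have C8-C5 and N9-N2 come at the saddle point, and where does this step stand among its like?

At B3LYP-D3(BJ)/def2-SVP in the gas phase: electronic energies, counted from the complex of the two partners; a bond's progress is the share made of its change in Wiberg bond order between the path's two ends. This step's barrier is 28.0 kcal/mol and its reaction energy -12.1 kcal/mol. At the saddle point C8-C5 measures 2.11 Å (bond order 0.38) and N9-N2 measures 2.21 Å (bond order 0.29). On the mean the two forming bonds have come 33% of their way at the saddle point; the 53 steps of its class computed alike show a median of 33%, eight of ten between 28% and 37%: this step lies inside that span. Cut in two at their median reaction energy, -10.0 kcal/mol, these steps part so: the more downhill half has its saddle points at a median of 31%, the other half at 36%: in this class the bonds have come less far at the saddle points of the more downhill steps; this step is of the more downhill half. Three classes computed alike, in the order of their median reaction energies, each with that median and with the median of how far the bonds have come at its saddle points: 78 steps of the kind a Diels-Alder reaction with an alkyne as the dienophile: -54.9 kcal/mol, 29%; 190 steps of the kind a propargyl Claisen-type [3,3]-sigmatropic rearrangement to an allene: -24.2 kcal/mol, 38%; this step's own class, 53 steps: -10.0 kcal/mol, 33%. In 55 of every 100 steps of this step's class the bond that stands in C8-C5's place is further along at the saddle point than the one in N9-N2's, in 0 the other way round; in 45 the two are level or no call can be made; for this step no call can be made. A next step of this step's class has 5 points to allow for around the class's median: eight of ten or more of its steps keep within that; less far the more downhill that next step is.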